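In `C[C:4]1(C)[O:3][CH:6]=[C:7]1F>>C[C:4](C)=[C:7](F)[CH:6]=[O:3]` one bond has to be broken, O3-C4, and no two atoms that start apart have to be joined. The starting molecule is a ring of four atoms, one oxygen and three carbons, running O3, C4, C7, C6 and back to O3. Its one double bond lies between C6 and C7. C4 is the saturated ring carbon and carries two methyl groups. C7, next to it, carries a fluorine atom. C6, the ring carbon bonded to the oxygen on the other side, carries one hydrogen. The ring opens when O3-C4 breaks; O3-C6 rises to a double bond, C7-C4 rises to a double bond, and C6-C7 drops to a single bond. The product is an open-chain aldehyde with O3 as the carbonyl oxygen on C6, and its new carbon-carbon double bond joins C4 to the fluorine-bearing C7.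

Of this reaction's class 58 reactions are computed by us and summarised on a card (the numbers of one class's reactions, counted together); each is, as drawn, a four-electron ring opening of a 2H-oxete; without exception they start from 2H-oxete, 3-methyl-2H-oxete, or a 2,2-dimethyl-2H-oxete with a group at position 3. The setting: electronic energy, ωB97M-V/def2-TZVP//B3LYP-D3(BJ)/def2-SVP, the gas phase; a barrier is measured from the minimum at the reactant end of the path. Eight of ten barriers of the card lie between 25.6 kcal/mol and 30.1 kcal/mol; the median is 27.9 kcal/mol. As an estimate for a member left out, the median of the others has a mean absolute error of 1.4 kcal/mol; for 76% of the members it lies within two kcal/mol. The estimate for this reaction is 27.9 kcal/mol: the median of the members beside it. 29.6 kcal/mol is the barrier from this reaction's own calculation. This barrier lies inside the span in which eight of ten of the card's barriers lie. The estimate missed by 1.7 kcal/mol, too low; that is about as large as the card's mean error of 1.4 kcal/mol. At the saddle point, O3-C4 spans 2.06 Å to 2.12 Å over the card's middle eight tenths, is estimated at 2.09 Å and calculated at 2.06 Å.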